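In `C/[C:4](=[C:1](\N)[C:8](=O)O)[N:7](N)N` the double bond C1-C4 carries four groups. C1 bears an amino group and the carboxylic acid carbon C8; C4 bears a methyl group and the nitrogen N7, which itself holds two further amino groups. C8 and N7 therefore sit on neighbouring carbons of the alkene. The products are `C[C:4]#[C:1]N` and `N[N:7](N)[C:8](=O)O`. Reading one side against the other shows what has to happen. C8-C1 breaks and N7-C4 breaks, while N7-C8 forms as a new bond between the two departing groups. What remains of the alkene keeps its methyl and amino groups, and C1-C4 is drawn as a triple bond in the alkyne product. One fragment is thus an amino-substituted alkyne and the other an acid whose carboxyl carbon is bonded to N7. At the saddle point the reacting atoms C1, C4, N7 and C8 form a ring of four atoms. Two questions are open. How high is the barrier for such an exchange of partners, and how does the number depend on the level at which the energy is evaluated? The saddle point and the minima on both sides of it were optimised at one level only, and every other level is a single point on those structures. As for the conventions, the level is B3LYP-D3(BJ)/def2-SVP in the gas phase and the energies are given in electronic energy, unless something else is named; a barrier is counted from the minimum at the reactant end of the path. For the climb to the saddle point, the barrier in electronic energy above the minimum at the reactant end of the path in the gas phase, always with the saddle point and the minima on both sides as optimised at B3LYP-D3(BJ)/def2-SVP, comes to 76.5 kcal/mol at B3LYP-D3(BJ)/def2-SVP, 76.6 kcal/mol at B3LYP/def2-SVP, 74.9 kcal/mol at M06-2X/def2-TZVP and 73.7 kcal/mol at ωB97M-V/def2-TZVP. The levels can now be taken one after another by name. The second entry is the geometry's own level with its dispersion term left out, and at B3LYP-D3(BJ)/def2-SVP, in electronic energy, the D3(BJ) dispersion term moves the barrier, counted from the minimum at the reactant end of the path, by 0.1 kcal/mol, which counts as about the same. Next comes the level with another functional and a triple-zeta basis set: set against B3LYP-D3(BJ)/def2-SVP, M06-2X/def2-TZVP//B3LYP-D3(BJ)/def2-SVP lowers the barrier, counted from the minimum at the reactant end of the path, by 1.6 kcal/mol, both in electronic energy in the gas phase. For the remaining level, set against B3LYP-D3(BJ)/def2-SVP, ωB97M-V/def2-TZVP//B3LYP-D3(BJ)/def2-SVP lowers the barrier, counted from the minimum at the reactant end of the path, by 2.8 kcal/mol, both in electronic energy in the gas phase. The second question concerns the two ends of the path. What separates the reactant minimum from the pair of fragments? The optimisation level yields a 23.9 kcal/mol reaction energy in electronic energy between the minima at the two ends of the path at B3LYP-D3(BJ)/def2-SVP in the gas phase. With the dispersion term removed the calculation finds a 22.3 kcal/mol reaction energy in electronic energy between the minima at the two ends of the path at B3LYP/def2-SVP//B3LYP-D3(BJ)/def2-SVP in the gas phase. The two single-point levels follow in the order used above. One of them has an 18.8 kcal/mol reaction energy in electronic energy between the minima at the two ends of the path at M06-2X/def2-TZVP//B3LYP-D3(BJ)/def2-SVP in the gas phase. The other returns a 21.2 kcal/mol reaction energy in electronic energy between the minima at the two ends of the path at ωB97M-V/def2-TZVP//B3LYP-D3(BJ)/def2-SVP in the gas phase.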